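`CN(C)C(=O)[C:6]1=[CH:1][C@@H:3](C)[O:4]1>>CN(C)C(=O)[C:6](/[CH:1]=[CH:3]/C)=[O:4]`

`CCOC(=O)[C:6]1=[CH:1][C@@H:3](C)[O:4]1>>CCOC(=O)[C:6](/[CH:1]=[CH:3]/C)=[O:4]`

The two reactions shown share their class: either one, taken from left to right as drawn, is a four-electron ring opening of a 2H-oxete.

Common to the dimethylcarbamoyl member and the ethoxycarbonyl member is the four-membered ring on the left-hand side, made up of C6, C1, C3 and O4, with a double bond between C6 and C1 and a methyl group on C3. The right-hand side of each is an open chain with C6 as a carbonyl carbon. The ring is gone there: O4-C3 breaks, and no bond forms between atoms that were apart on the left-hand side. O4-C6 rises to a double bond and C1-C3 rises to a double bond, drawn trans, while C6-C1 drops to a single bond. The one group that differs stands on C6, bound through its own carbonyl carbon: a dimethylcarbamoyl group in the dimethylcarbamoyl member, an ethoxycarbonyl group in the ethoxycarbonyl member. On the left-hand side it sits on a ring atom whose bonds change, and on the right-hand side it sits on that same atom, C6, now the carbon of the carbonyl. The two groups part one bond beyond their carbonyl carbon: a nitrogen bearing two methyl groups in the one, an oxygen bearing an ethyl group in the other.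

The same structures, optimised at B3LYP-D3(BJ)/def2-SVP, are used for both kinds of energy, and the harmonic frequencies come from that level; the level B3LYP-D3(BJ)/def2-SVP and the gas phase are common to the four reaction energies; lower means more negative or less positive, and a lower member is named only where the two differ by more than 1.0 kcal/mol; right-hand side less left-hand side, taken between the reactant and the product, each at its lowest located minimum: that is either member's reaction energy; zero-point correction means adding, for each molecule, the energy that its harmonic vibrations keep at absolute zero.

The reaction energies in electronic energy are -27.5 kcal/mol (the dimethylcarbamoyl member) and -26.4 kcal/mol (the ethoxycarbonyl member); the two differ by 1.1 kcal/mol, with the dimethylcarbamoyl member the lower.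

The dimethylcarbamoyl member has a reaction energy of -28.1 kcal/mol in the zero-point-corrected energy, the ethoxycarbonyl member one of -27.0 kcal/mol; the two differ by 1.1 kcal/mol, with the dimethylcarbamoyl member the lower.

The ethoxycarbonyl member's reaction energy less the dimethylcarbamoyl member's equals the energy of an exchange on paper, in which the ethoxycarbonyl member's reaction runs forwards and the dimethylcarbamoyl member's backwards.

The shifts from electronic energy to the zero-point-corrected energy are -0.6 kcal/mol (the dimethylcarbamoyl member) and -0.6 kcal/mol (the ethoxycarbonyl member): the difference stays at +1.1 kcal/mol, the same to the tenth.

The count for this class covers 367 pairs built from 263 reactions: one reaction energy shifts by 0.5 kcal/mol and a pair's difference by 0.1 kcal/mol (median sizes); in eight pairs out of ten the difference changes by 0.3 kcal/mol at most; of 302 pairs with a lower member in electronic energy, that member is still the lower in the zero-point-corrected energy in 297, the other one in none, and the call is too close in 5; this pair is one of the pairs counted for the class.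

Looking ahead to the next pair of this class, estimate the difference in the zero-point-corrected energy by the one in electronic energy; eight times out of ten the two lie within 0.3 kcal/mol; the lower member stays the lower in 297 of 302 pairs that can be ranked; a difference changes by 0.1 kcal/mol in the median, a reaction energy on its own shifts by 0.5 kcal/mol: at least twice as much; whether the harmonic treatment is right in itself, these counts do not say.

The rule holds exactly here: the difference is the same to the tenth at both settings; in electronic energy as in the zero-point-corrected energy, the lower reaction energy belongs to the dimethylcarbamoyl member.

How often such an estimate holds was counted on some computed cases of the class; for further cases it may hold less often.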